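Notes to self on `CC(C)/[CH:3]=[S+:2]/[O-:9].CC(=O)[C:7](C)=[CH2:6]>>CC(=O)[C@@:7]1(C)[C@@H:3](C(C)C)[S:2][O:9][CH2:6]1`.

The forecaster thought of one uneven ring closure at first sight. As drawn, from left to right, this step is a 1,3-dipolar cycloaddition of a sulfine (a thiocarbonyl oxide) to an alkene. Partner A is `CC(C)/[CH:3]=[S+:2]/[O-:9]`, which bears S2, C3 and O9, and partner B is `[CH2:6]=[C:7](C)C(C)=O`, which bears C6 and C7.

Reading the drawing: S2 stands between C3 and O9, and C3 carries the isopropyl group and a hydrogen. C7 carries a methyl and the acetyl group, while C6 is the methylene end of the double bond. Partner A is drawn with a plus on S2 and a minus on O9, and the product is drawn without charges. C3-C7 and O9-C6 are the two new bonds. C3-S2 drops to a single bond, and C7-C6 drops to a single bond. The product ring has five atoms: C3, S2, O9, C6 and C7.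

The forecaster reasoned that the unsubstituted end of the double bond should be the electrophilic end. It reasoned that O9 should be the most nucleophilic end of the three-atom unit. The forecaster expected the bond between those two ends to be clearly developed at the transition state. It argued that C3 and C7 should make the harder union because C7 would become a quaternary centre. The forecaster expected C3-C7 to stay long at the transition state. The forecaster reasoned that the barrier should come from bending both partners out of planarity and from lost conjugation. It expected the build-up of the two new bonds to be set against that cost. The forecaster pictured a quaternary carbon in a weak ring adding to the barrier. The forecaster expected an uneven transition state lying midway in bond formation.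

Now the calculation. Along the path the bonds change in one stage. The saddle point is endo, with the acetyl carbonyl group s-trans to the C7-C6 double bond, and its reacting atoms form a ring of five atoms.

Geometry comes before any energy. The optimised structures have a C3-C7 distance of 1.57 Å at the product end of the path and a C3-C7 distance of 2.38 Å at the transition state. The forecast of 2.45 Å for C3-C7 was 0.07 Å too long, which counts as a hit. On the oxygen side the calculation has an O9-C6 distance of 1.43 Å at the product end of the path and an O9-C6 distance of 1.93 Å at the transition state. The forecast of 2.05 Å for O9-C6 was 0.12 Å too long, which counts as a hit.

By bond order is meant the Wiberg bond order in the IAO basis, by charge the IAO charge, at B3LYP-D3(BJ)/def2-SVP. How far have the two new bonds come? The bond order of C3-C7 at the transition state, 0.29, is smaller than that of O9-C6, 0.46. C3-C7 has covered 31% of the way to its product bond order at the transition state, and O9-C6 has covered 47% of the way to its product bond order. The old framework comes in with a bond order of 1.35 for C3-S2, a bond order of 1.38 for C7-C6 and a bond order of 1.08 for S2-O9. The two forming bonds have made 39% of their change in bond order on average, and the saddle point has a synchronicity of 0.79 at the transition state. The blind forecast that the transition state would be central does not hold: the transition state is early.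

Across the pair the calculation places a net charge of 0.02 e on partner A at the transition state and a net charge of -0.02 e on partner B at the transition state. On the frontier orbitals, the gap from the HOMO of partner A to the LUMO of partner B at B3LYP-D3(BJ)/def2-SVP, 5.0 eV, and the gap from the HOMO of partner B to the LUMO of partner A at B3LYP-D3(BJ)/def2-SVP, 5.0 eV, are about the same.

Now the energies. What follows is electronic energy at ωB97M-V/def2-TZVP on geometries from B3LYP-D3(BJ)/def2-SVP in the gas phase wherever nothing else is named, with each barrier counted from the complex of the two partners. What does each partner pay to reach its transition-state shape? The electronic distortion energy of partner A at B3LYP-D3(BJ)/def2-SVP in the gas phase, 13.6 kcal/mol, is larger than that of partner B, 9.5 kcal/mol. Against that cost stands an electronic interaction energy of -19.1 kcal/mol between the two distorted partners at the transition state at B3LYP-D3(BJ)/def2-SVP in the gas phase. The step as a whole comes with a reaction energy of -20.9 kcal/mol in electronic energy between the minima at the two ends of the path at ωB97M-V/def2-TZVP//B3LYP-D3(BJ)/def2-SVP in the gas phase.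

How high is the climb itself? On the geometries optimised at B3LYP-D3(BJ)/def2-SVP, the saddle point's and those of the minima on both sides, the barrier in electronic energy above the complex of the two partners in the gas phase comes to 14.1 kcal/mol at B3LYP-D3(BJ)/def2-SVP, 16.1 kcal/mol at M06-2X/6-31G(d), 18.5 kcal/mol at PBE0-D3(BJ)/def2-TZVP, 19.0 kcal/mol at ωB97X-D/6-311+G(d,p) and 22.7 kcal/mol at ωB97M-V/def2-TZVP. The blind forecast of 17.5 kcal/mol for the barrier in electronic energy above the complex of the two partners at ωB97M-V/def2-TZVP//B3LYP-D3(BJ)/def2-SVP in the gas phase was 5.2 kcal/mol too low.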